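`Br[C:7]([CH:1]=[CH2:9])=[CH2:4].CC(C)(C)[C:8](c1ccccc1)=[S:5]`

Student: How high is the barrier of this step, when one saddle point can carry so many different numbers?

Tutor: Begin with the ring of six reacting atoms at the transition state, C9, C1, C7, C4, S5 and C8, which you can trace through the labels of the reaction: `Br[C:7]([CH:1]=[CH2:9])=[CH2:4].CC(C)(C)[C:8](c1ccccc1)=[S:5]>>CC(C)(C)[C@@:8]1(c2ccccc2)[CH2:9][CH:1]=[C:7](Br)[CH2:4][S:5]1`. Two bonds form, C9-C8 and C4-S5. C8-S5 drops to a single bond, as do C9-C1 and C7-C4, while C1-C7 rises to a double bond. C8 carries a phenyl group and a tert-butyl group, and C7 carries the bromine. The transition state is endo, with phenyl as the reference group. The step drawn here, read from left to right, is a hetero-Diels-Alder reaction of a diene with a thiocarbonyl compound.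

So two questions are open. Which kind of energy do we quote for the saddle point? And from which starting point do we count it?

Let us fix the setting, unless another is named: electronic energy, ωB97M-V/def2-TZVP//B3LYP-D3(BJ)/def2-SVP, the gas phase, with a barrier measured from the separated molecules. The calculation then places the saddle point at a 16.1 kcal/mol barrier in electronic energy above the separated molecules at ωB97M-V/def2-TZVP//B3LYP-D3(BJ)/def2-SVP in the gas phase.

Now walk through the kinds of energy. Zero-point energy is the vibrational energy that a molecule retains even in its lowest vibrational state. With that term included, the step has a 17.4 kcal/mol barrier in electronic energy with zero-point energy above the separated molecules at ωB97M-V/def2-TZVP//B3LYP-D3(BJ)/def2-SVP in the gas phase. Enthalpy comes next, with a 16.8 kcal/mol barrier in enthalpy above the separated molecules at ωB97M-V/def2-TZVP//B3LYP-D3(BJ)/def2-SVP in the gas phase. Free energy brings a 31.3 kcal/mol barrier in free energy (harmonic, 1 atm) above the separated molecules at ωB97M-V/def2-TZVP//B3LYP-D3(BJ)/def2-SVP in the gas phase. A separate treatment of the low modes brings a 32.2 kcal/mol barrier in free energy (low modes after Grimme, 1 atm) above the separated molecules at ωB97M-V/def2-TZVP//B3LYP-D3(BJ)/def2-SVP in the gas phase. The standard state is the remaining choice. The harmonic treatment then comes to a 29.4 kcal/mol barrier in free energy (harmonic, 1 M) above the separated molecules at ωB97M-V/def2-TZVP//B3LYP-D3(BJ)/def2-SVP in the gas phase. With the low modes treated separately, the step has a 30.3 kcal/mol barrier in free energy (low modes after Grimme, 1 M) above the separated molecules at ωB97M-V/def2-TZVP//B3LYP-D3(BJ)/def2-SVP in the gas phase.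

Every one of those values starts from the separated molecules. What happens when the two molecules start as a complex? Counted from there, the step has a 20.9 kcal/mol barrier in electronic energy above the complex of the two partners at ωB97M-V/def2-TZVP//B3LYP-D3(BJ)/def2-SVP in the gas phase. The same complex serves as the zero for free energy, with a 23.9 kcal/mol barrier in free energy (low modes after Grimme, 1 M) above the complex of the two partners at ωB97M-V/def2-TZVP//B3LYP-D3(BJ)/def2-SVP in the gas phase.

How far apart do the two zeros lie? Counted from the complex of the two partners the barrier in electronic energy at B3LYP-D3(BJ)/def2-SVP in the gas phase is 6.2 kcal/mol higher than counted from the separated molecules. The depth of the complex is no sharp number here: in a double-zeta basis close partners borrow each other's basis functions, and that lowers both the complex and the transition state by a few kcal/mol against the separated molecules.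

Where does the step lead? The path shows a -31.1 kcal/mol reaction energy in electronic energy between the minima at the two ends of the path at ωB97M-V/def2-TZVP//B3LYP-D3(BJ)/def2-SVP in the gas phase. It also shows a -26.8 kcal/mol reaction energy in electronic energy between the minima at the two ends of the path at B3LYP-D3(BJ)/def2-SVP in the gas phase.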